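Bonds to make and break in `C/[N:7]=[C:2](\C)[N:9]=[C:3](N)N>>C[N:7]1[C:3](N)(N)[N:9]=[C:2]1C`: C3-N7 has to be made, and the second bond of each of the double bonds C2-N7 and C3-N9 has to go. By its class are meant the steps of two public data sets, computed anew, that share its pattern of bonds formed, broken and changed in order between the same elements.

Now the reactant, atom by atom. It is a neutral open chain of four heavy atoms, N7, C2, N9 and C3, with double bonds at its two ends and a single bond, C2-N9, in the middle. N7 carries a methyl group besides its double bond to C2. C2 carries a methyl group as well. N9 has only its two chain neighbours, C2 and C3. C3 carries two amino groups, and these are the only nitrogen-hydrogen bonds in the molecule. None of the four chain atoms has a hydrogen on it, and nothing is charged as drawn.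

One molecule goes in and one comes out, with the same atoms, and the two ends of the chain, N7 and C3, are the atoms that have to connect. At the saddle point the reacting atoms form a ring of four atoms.

C3-N7 is the new bond. C2-N7 drops to a single bond, C3-N9 drops to a single bond, and C2-N9 rises to a double bond. What is new in the product is a four-membered ring with one double bond, C2-N9. C3 is now a saturated ring carbon bearing both amino groups, and N7 bears its methyl group and two ring bonds.

On geometries from B3LYP-D3(BJ)/def2-SVP throughout: electronic energies in the gas phase, with barriers from the minimum at the reactant end of the path. At M06-2X/def2-TZVP this step's barrier is 37.5 kcal/mol, at ωB97M-V/def2-TZVP 35.5 kcal/mol: a move by -2.0 kcal/mol. For that change the class's median is -1.9 kcal/mol over 33 steps computed alike; eight of ten lie between -2.3 kcal/mol and -1.4 kcal/mol; this step lies inside that span. Add the class's median to a barrier at M06-2X/def2-TZVP: in eight of ten or more of these steps the sum lay within 0.5 kcal/mol of the barrier at ωB97M-V/def2-TZVP; on a next step of the class allow for as much. For this step the sum is 35.6 kcal/mol and the barrier at ωB97M-V/def2-TZVP 35.5 kcal/mol: 0.1 kcal/mol apart, within the allowance; without the median added the miss is 2.0 kcal/mol; this step is one of the 33 steps counted.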